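In `C/[C:7](O[C:6](=O)[NH2:9])=[CH:4]\N>>C[C:7]1([CH:4](N)[NH2:9])O[C:6]1=O`, where C6-C7 and N9-C4 are made and C6-N9 is broken, what is going on in the structures, and what do I allow for on the barrier of a step like this?

A carbon-carbon bond forms, a carbon-nitrogen bond forms, a carbon-nitrogen bond breaks and a carbon-carbon double bond becomes a single bond: this pattern the step shares with the other members of its class, steps that start from one molecule, all from two public data sets, all recomputed alike. Of a structure only the changing bonds, and which of them have an atom in common, decide on membership; 10 non-hydrogen atoms is the largest member's size.

Take the reactant atom by atom. It is a carbamate, and C6 is its carbonyl carbon, bearing the carbonyl oxygen, the ester oxygen and the amino nitrogen N9. The ester oxygen leads to C7, which carries a methyl group and stands in a double bond to C4. C4 bears one hydrogen and a further amino group. Two new bonds are needed. C6-C7 forms, joining the carbonyl carbon to the alkene carbon that holds the ester oxygen. C6-N9 breaks, and N9-C4 forms, carrying the amino group over to the other alkene carbon. C7-C4 drops to a single bond. The product has a three-membered ring of C6, C7 and the ester oxygen. C7 now bears the methyl group and C4 beside its two ring bonds, and C4 is a carbon with one hydrogen and two amino groups, N9 among them. At the saddle point, C6, C7, C4 and N9 form a ring of four atoms.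

Both barriers are electronic energies in the gas phase, counted from the minimum at the reactant end of the path, on geometries from B3LYP-D3(BJ)/def2-SVP. This step's barrier reads 69.6 kcal/mol at B3LYP/def2-SVP and 68.6 kcal/mol at B3LYP-D3(BJ)/def2-SVP, a move by -1.0 kcal/mol. Among the 182 steps of its class computed alike the median move is -0.7 kcal/mol; between -1.8 kcal/mol and +0.2 kcal/mol lie eight of ten: this step lies inside that span. The class's median move, -0.7 kcal/mol, is smaller than the allowance: on a next step of this class computed alike it is the allowance that counts: 1.1 kcal/mol around the barrier at B3LYP/def2-SVP with the median added, as in eight of ten or more of these steps. Taken as it is, this step's barrier at B3LYP/def2-SVP misses the one at B3LYP-D3(BJ)/def2-SVP by 1.0 kcal/mol; once the median is added the distance is 0.3 kcal/mol (the sum: 68.9 kcal/mol): within the allowance. The 182 steps counted include this step.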